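Two bonds change in `C1[N:6](Cc2ccccc2)[C@@H](CNC(c2cccc(OC)c2OC)=O)CC1.[CH3:4][Br:5]>>COc1cccc(C(=O)NC[C@H]2CCC[N@+:6]2(Cc2ccccc2)[CH3:4])c1OC.[Br-:5]`: N6-C4 forms and C4-Br5 breaks. The step is a substitution of halide by a tertiary amine. In the substrate N6 carries three carbon substituents and no formal charge; in the product it carries four, the new one being the methyl carbon C4, and a formal positive charge, while Br5 stands alone as bromide with a formal negative charge. The amide, the two methoxy groups and the benzyl group appear unchanged on both sides. How high is the saddle point between these two sides? Which kind of energy is meant by that height, and from which zero is it counted?

As a convention, counting starts at the isolated molecules, in gas-phase electronic energy, unless noted. The geometries and energies rest on a neural network potential, OrbMol v2. The step then carries a 17.3 kcal/mol barrier, in electronic energy, above the separated molecules. What becomes of this number in free energy? The treatment of low modes after Grimme gives each vibration an entropy between that of a harmonic oscillator and that of a free rotor, closer to the rotor the softer the vibration, while zero-point energy and enthalpy remain harmonic. Free energy (1 atm, 298 K, Grimme's treatment of low modes) in place of electronic energy raises the barrier counted from the separate molecules by 13.3 kcal/mol. The same saddle point then carries a 30.6 kcal/mol barrier, in free energy, above the separate molecules. The path started from one starting conformer.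

From where is the count taken? The substrate and the bromomethane can stand apart, or they can lie together as one pair in a minimum on the reactant side. The electronic barrier is 4.7 kcal/mol higher from the two partners' complex than from the isolated molecules. For the pair the computation finds a 22.0 kcal/mol barrier, in electronic energy, above the partners' complex. Its free-energy counterpart is a 23.4 kcal/mol barrier, in free energy, above the complex of both partners. The potential mimics ωB97M-V with def2-TZVPD.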